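Start with the partners as drawn: `C=C/[CH:9]=[N+:5](/C)[O-:7].CCO[C:4](C)=[CH2:3]>>C=C[C@H:9]1[N:5](C)[O:7][CH2:3][C@:4]1(C)OCC`. On the left, C9 carries a vinyl group and one hydrogen and is double-bonded to N5. N5 holds a methyl group and the positive charge, and O7 on N5 holds the negative charge. In the other partner, C4 carries a methyl group and an ethoxy group, and its double-bond neighbour C3 is a bare methylene end.

The step drawn here, read from left to right, is a 1,3-dipolar cycloaddition of a nitrone to an alkene.

The bonds C9-C4 and O7-C3 form, so two new bonds close a five-membered ring of C9, N5, O7, C3 and C4. C4-C3 drops to a single bond, and so does C9-N5. C4 ends up bonded to four atoms other than hydrogen.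

The forecaster reasoned that a nitrone should add readily to an enol ether. The forecaster expected the vinyl group on C9 to make the nitrone somewhat less reactive. It reasoned that forming a quaternary carbon at C4 would add to the cost. The forecaster argued that two pi bonds would be traded for two stronger sigma bonds, so the step should release a lot of energy. It expected the lost conjugation of the vinyl nitrone and the new ring to take some of that back.

Now for real numbers. Unless something else is named, an energy here is an electronic energy at ωB97M-V/def2-TZVP on geometries from B3LYP-D3(BJ)/def2-SVP in the gas phase and a barrier is counted from the separated molecules. For the height of the climb, the calculation gives a 25.6 kcal/mol barrier at ωB97M-V/def2-TZVP//B3LYP-D3(BJ)/def2-SVP in the gas phase, in electronic energy, above the separated molecules. The blind forecast of 14.0 kcal/mol for the barrier in electronic energy above the separated molecules at ωB97M-V/def2-TZVP//B3LYP-D3(BJ)/def2-SVP in the gas phase was 11.6 kcal/mol too low.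

That figure is a bare electronic energy, so the next question is what the same saddle point looks like in the other kinds of energy. Adding zero-point motion gives a 26.7 kcal/mol barrier at ωB97M-V/def2-TZVP//B3LYP-D3(BJ)/def2-SVP in the gas phase, in electronic energy with zero-point energy, above the separated molecules. Enthalpy comes to a 25.9 kcal/mol barrier at ωB97M-V/def2-TZVP//B3LYP-D3(BJ)/def2-SVP in the gas phase, in enthalpy, above the separated molecules. Free energy enters with a 40.5 kcal/mol barrier at ωB97M-V/def2-TZVP//B3LYP-D3(BJ)/def2-SVP in the gas phase, in free energy (harmonic, 1 atm), above the separated molecules. Handling the low modes after Grimme gives a 40.9 kcal/mol barrier at ωB97M-V/def2-TZVP//B3LYP-D3(BJ)/def2-SVP in the gas phase, in free energy (low modes after Grimme, 1 atm), above the separated molecules.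

A standard state fixes the concentration or pressure at which each molecule is counted, and for a dissolved species that means a fixed molar concentration and not a fixed gas pressure. On the molar footing the harmonic treatment gives a 38.6 kcal/mol barrier at ωB97M-V/def2-TZVP//B3LYP-D3(BJ)/def2-SVP in the gas phase, in free energy (harmonic, 1 M), above the separated molecules. The low-mode treatment on that footing gives a 39.1 kcal/mol barrier at ωB97M-V/def2-TZVP//B3LYP-D3(BJ)/def2-SVP in the gas phase, in free energy (low modes after Grimme, 1 M), above the separated molecules.

Now keep the structures fixed and swap the method. One set of structures, the saddle point and the minima on both sides as optimised at B3LYP-D3(BJ)/def2-SVP, gives a barrier in electronic energy above the separated molecules in the gas phase of 20.7 kcal/mol at B3LYP-D3(BJ)/def2-SVP, 19.9 kcal/mol at B3LYP-D3(BJ)/6-31G(d), 26.6 kcal/mol at M06-2X/def2-TZVP, 26.0 kcal/mol at ωB97X-D/6-311+G(d,p) and 25.6 kcal/mol at ωB97M-V/def2-TZVP. Taking the same functional with another basis set, with B3LYP-D3(BJ)/def2-SVP as the reference, B3LYP-D3(BJ)/6-31G(d)//B3LYP-D3(BJ)/def2-SVP moves the barrier, counted from the separated molecules, by no more than 0.8 kcal/mol, in electronic energy in the gas phase: the two values count as about the same. Turning to another functional, with B3LYP-D3(BJ)/def2-SVP as the reference, M06-2X/def2-TZVP//B3LYP-D3(BJ)/def2-SVP gives a barrier, counted from the separated molecules, that is 5.9 kcal/mol higher, in electronic energy in the gas phase. For the last functional, with B3LYP-D3(BJ)/def2-SVP as the reference, ωB97X-D/6-311+G(d,p)//B3LYP-D3(BJ)/def2-SVP gives a barrier, counted from the separated molecules, that is 5.3 kcal/mol higher, in electronic energy in the gas phase.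

That leaves where the step leads. The step ends with a reaction energy of -17.4 kcal/mol at ωB97M-V/def2-TZVP//B3LYP-D3(BJ)/def2-SVP in the gas phase, in electronic energy, between the minima at the two ends of the path. The geometry's own method has a reaction energy of -8.4 kcal/mol at B3LYP-D3(BJ)/def2-SVP in the gas phase, in electronic energy, between the minima at the two ends of the path. The ring product also shows a reaction energy of -20.7 kcal/mol at ωB97M-V/def2-TZVP//B3LYP-D3(BJ)/def2-SVP in the gas phase, in electronic energy, between the separate, relaxed molecules of the two sides. The blind forecast of -28.0 kcal/mol for the reaction energy in electronic energy between the separate, relaxed molecules of the two sides at ωB97M-V/def2-TZVP//B3LYP-D3(BJ)/def2-SVP in the gas phase was 7.3 kcal/mol too low.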